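`C[C:3]1=[C:8](c2cccc(C#N)c2)[CH2:7]S[CH2:9]1>>C[c:3]1[c:8](-c2cccc(C#N)c2)[cH:7]s[cH:9]1.[H][H]`

`C[C:3]1=[C:8](c2ccccc2Cl)[CH2:7]S[CH2:9]1>>C[c:3]1[c:8](-c2ccccc2Cl)[cH:7]s[cH:9]1.[H][H]`

Read from left to right, both reactions drawn here are of one class: each is a loss of dihydrogen from a five-membered ring (a 1,4-elimination across the ring).

The single change between the two structures is the group on C8: the 3-cyanophenyl member carries a 3-cyanophenyl ring there, the 2-chlorophenyl member a 2-chlorophenyl ring. In the 2-chlorophenyl member the chlorine sits on the ring carbon directly adjacent to the carbon bonded to C8; in the 3-cyanophenyl member one ring carbon lies between that carbon and the one bearing the cyano group. Everything else is shared. Each reactant is a five-membered ring of four carbons and one sulfur. C7 and C9 are methylene carbons, each bonded to the sulfur; C3 and C8 are joined by the ring's double bond, and C3 bears a methyl group. In both members H7-H9 forms, and H7-C7 and C9-H9 break. Inside the ring, C8-C3 drops to a single bond, C7-C8 rises to a double bond and C3-C9 rises to a double bond. The changed group is bonded directly to C8, a neighbour of C7, which loses H7. C3 stands between C8 and C9, which loses H9. The products are dihydrogen and a thiophene with the methyl group on C3 and the aryl group on C8.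

No lower barrier is named where the two lie within 1.0 kcal/mol; either member's barrier starts from the reactant at its lowest located minimum; the geometries come from B3LYP-D3(BJ)/def2-SVP for both levels; the barriers are given in electronic energy, in the gas phase.

The 3-cyanophenyl member's barrier stands at 59.3 kcal/mol and the 2-chlorophenyl member's at 60.7 kcal/mol at B3LYP-D3(BJ)/def2-SVP: the 3-cyanophenyl member has the lower barrier, by 1.4 kcal/mol.

At ωB97M-V/def2-TZVP one finds a barrier of 62.8 kcal/mol for the 3-cyanophenyl member and of 64.4 kcal/mol for the 2-chlorophenyl member: the two lie 1.6 kcal/mol apart, and the 3-cyanophenyl member has the lower barrier.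

The barriers move by +3.5 kcal/mol for the 3-cyanophenyl member and by +3.7 kcal/mol for the 2-chlorophenyl member between B3LYP-D3(BJ)/def2-SVP and ωB97M-V/def2-TZVP; taken as the 2-chlorophenyl member's barrier less the 3-cyanophenyl member's, the gap is +1.4 kcal/mol at B3LYP-D3(BJ)/def2-SVP and +1.6 kcal/mol at ωB97M-V/def2-TZVP, a move of 0.2 kcal/mol.

Taking the counted pairs of the class together, 245 pairs of 213 reactions, a single barrier moves by a median of 2.7 kcal/mol, the gap of a pair by a median of 0.2 kcal/mol, signs left aside; eight of ten gaps stay within 0.3 kcal/mol; of the 72 pairs whose gap is called at B3LYP-D3(BJ)/def2-SVP, the order at ωB97M-V/def2-TZVP is the same in 67, the reverse in none and too close to call in 5; this pair is among those counted.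

Should a further pair of this class come up, carry the gap over from B3LYP-D3(BJ)/def2-SVP to ωB97M-V/def2-TZVP unchanged and allow 0.3 kcal/mol, which covers eight cases of ten; a barrier by itself moves by 2.7 kcal/mol in the median, at least twice as far as a gap (0.2 kcal/mol); the 0.3 kcal/mol comes from the spread of the gaps' moves and says nothing of the error of either level.

Here the gap moves by 0.2 kcal/mol, which is within the allowance of 0.3 kcal/mol; the order of the two holds, with the 3-cyanophenyl member the lower at B3LYP-D3(BJ)/def2-SVP as at ωB97M-V/def2-TZVP.

How often such an estimate holds was counted on some computed cases of the class; for further cases it may hold less often.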